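`O=[C:6]=[CH:8]F.C1CC([CH:5]=[O:4])C1`

A single group changes between these two reactions: C8 carries fluorine in the fluoro member and chlorine in the chloro member. The fluoro member starts from `O=C=CF`, the chloro member from `O=C=CCl`, and the aldehyde `O=CC1CCC1` is the partner in both. Everything else in the two structures is identical.

Where does the changed group sit relative to the reacting atoms? The labelled fluoro reaction is `O=[C:6]=[CH:8]F.C1CC([CH:5]=[O:4])C1>>O=[C:6]1[C@H:8](F)[C@@H:5](C2CCC2)[O:4]1`. C8-C5 forms and C6-O4 forms in the same step, while C8-C6 drops to a single bond and C5-O4 drops to a single bond. The group is attached directly to C8, an atom that takes on a new bond, and C8 is bonded to C6. Each product carries a new four-membered ring with one oxygen in it.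

What does exchanging the one group for the other do to the barrier? Energies are given in electronic energy at ωB97M-V/def2-TZVP//B3LYP-D3(BJ)/def2-SVP in the gas phase, unless something else is named, and a barrier is counted from the separated molecules. The calculation finds that going from the fluoro member to the chloro member raises the barrier in electronic energy above the separated molecules at ωB97M-V/def2-TZVP//B3LYP-D3(BJ)/def2-SVP in the gas phase by 5.1 kcal/mol, from 10.5 kcal/mol to 15.6 kcal/mol.

What does each transition state look like at the atom that holds the group? The charges are IAO charges and the bond orders are of Wiberg's kind, in the IAO basis, at B3LYP-D3(BJ)/def2-SVP. At this atom, the charge on C8 at the transition state of the fluoro member, -0.05 e, is more positive than that at the transition state of the chloro member, -0.35 e.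

And at C6, the neighbour of that atom, which takes on the new bond to O4? Here the charge on C6 at the transition state of the chloro member, 0.44 e, is more positive than that at the transition state of the fluoro member, 0.41 e.

How far have the two new bonds, C8-C5 and C6-O4, come in each member? For these two bonds, the mean share of their change in bond order that the two forming bonds have made at the transition state of the chloro member, 38%, is larger than that at the transition state of the fluoro member, 31%. On the position along the path, the transition state is early in both members.

What of the two aldehyde atoms, C5 and O4, and of how evenly the bonds change? For these, the two members are about the same in the charge on C5, the charge on O4 and the synchronicity, all at the transition state.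

Where does each step end? For the products `O=C1O[C@H](C2CCC2)[C@H]1F` and `O=C1O[C@H](C2CCC2)[C@H]1Cl`, the reaction energy in electronic energy between the separate, relaxed molecules of the two sides at ωB97M-V/def2-TZVP//B3LYP-D3(BJ)/def2-SVP in the gas phase for the chloro member, -39.5 kcal/mol, is higher than that for the fluoro member, -46.4 kcal/mol.

One question remains: what does the method behind the geometries say of the two barriers? There, the barrier in electronic energy above the separated molecules at B3LYP-D3(BJ)/def2-SVP in the gas phase for the chloro member, 10.9 kcal/mol, is higher than that for the fluoro member, 6.4 kcal/mol.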